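Which bonds have to be made and broken to take `[N-:7]=[N+:3]=[O:8].CC(=O)N(C)[CH:9]=[CH2:5]>>CC(=O)N(C)[C@@H:9]1[N:7]=[N:3][O:8][CH2:5]1` from left to right?

The step drawn here, read from left to right, is a 1,3-dipolar cycloaddition of nitrous oxide to an alkene.

Two bonds have to be made, O8-C5 and N7-C9, and none is drawn as breaking. O8-N3 drops to a single bond, and C5-C9 drops to a single bond too. Take the partners one at a time. Nitrous oxide is drawn as a chain of three atoms, N7, N3 and O8, with a negative formal charge on the end atom N7 and a positive one on the central atom N3; O8 carries no formal charge. In the alkene, C5 is a methylene end with two hydrogens. C9 bears one hydrogen and an amide nitrogen, and that nitrogen also carries a methyl group and an acetyl group. In the product a five-membered ring runs C9, N7, N3, O8, C5, and the formal charges are gone. C9 is a stereocentre there, drawn with one configuration.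

Nothing was optimised in a solvent model: the gas-phase geometries are kept, and the energy in such a model is computed on them as they are; the zero of every barrier is the separated molecules; the barriers told here are electronic energies, all at B3LYP-D3(BJ)/def2-SVP.

For this step a barrier of 27.0 kcal/mol in a conductor-like polarizable continuum model of acetonitrile stands beside one of 25.4 kcal/mol in the SMD (solvation model based on density) continuum model of acetonitrile, a shift of -1.6 kcal/mol with the change of model.

Looking at all 284 counted steps of this class, eight of ten shifts lie from -1.9 kcal/mol to -1.2 kcal/mol, around a median of -1.5 kcal/mol; this step is one of the counted; it lies within that span.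

With a further step of the class in view, its barrier in the conductor-like model of acetonitrile less 1.5 kcal/mol stands for the one in the SMD model of acetonitrile; the margin that goes with the estimate is 0.4 kcal/mol (so far does the span reach from its median); such a margin leaves each model's own error aside.

For the step at hand, 27.0 kcal/mol less 1.5 kcal/mol gives 25.5 kcal/mol; the barrier computed in the SMD model of acetonitrile is 25.4 kcal/mol, so that 0.1 kcal/mol lies between the two, inside the margin; had nothing been taken off, 1.6 kcal/mol would lie between the two.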